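Start with what sits on and next to the reacting atoms as drawn: a methoxy group, a protonated carbonyl group and a trifluoromethyl group. Here is the step with its labels: `C[O:7][C:3](=[CH2:2])[C:6](=[OH+])/[CH:4]=[CH:1]/C(F)(F)F>>C[O:7][C+:3]1[CH2:2][C@@H:1](C(F)(F)F)[CH:4]=[C:6]1O`. The step drawn here, read from left to right, is a Nazarov cyclisation.

What is the reactant? It is an open-chain cation, with the positive charge drawn on the oxygen of the protonated carbonyl group at C6. C6 is bonded to two carbons, C3 on one side and C4 on the other, and each of these is the inner end of a carbon-carbon double bond. What do those two double bonds carry? C3 bears the methoxy group through O7, and its neighbour C2 is a methylene end with two hydrogens. C4 bears one hydrogen, and its neighbour C1 bears one hydrogen and the trifluoromethyl group. The two terminal carbons of this chain are therefore C2 and C1.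

Which bonds change? One bond forms, C2-C1, and it closes the chain. C2-C3 drops to a single bond, C4-C1 drops to a single bond, and C6-C4 rises to a double bond. No bond drawn in the reactant breaks.

What do you have in the product? You have a new five-membered carbon ring made of C1, C2, C3, C4 and C6. The oxygen on C6 is now a neutral hydroxyl group on the new double bond. The positive charge is drawn on C3, which still bears the methoxy group, and C1 is now a stereocentre bearing the trifluoromethyl group.

Gas phase, electronic energies, barriers from the reactant at its lowest located minimum; the geometries come from B3LYP-D3(BJ)/def2-SVP. 23.7 kcal/mol at M06-2X/def2-TZVP, 22.8 kcal/mol at ωB97M-V/def2-TZVP: this step's barrier moves by -0.9 kcal/mol between the two. Over 130 steps of the class, computed alike, that change has a median of -0.7 kcal/mol; its middle eight tenths run from -1.4 kcal/mol to -0.2 kcal/mol: this step lies inside that span. For a next step of this class computed alike: add the class's median to the barrier at M06-2X/def2-TZVP and allow for 0.7 kcal/mol: in eight of ten or more of these steps the sum lay that near the barrier at ωB97M-V/def2-TZVP. For this step the sum is 23.0 kcal/mol and the barrier at ωB97M-V/def2-TZVP 22.8 kcal/mol: 0.2 kcal/mol apart, within the allowance; with nothing added the two barriers lie 0.9 kcal/mol apart; this step is itself among the 130 steps counted.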